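Which bonds change in the reaction `C[C@H:3]1[O:1][C:9](=O)[CH2:4][CH:8]=[C:7]1c1ccoc1>>C/[CH:3]=[C:7](/c1ccoc1)[CH:8]=[CH2:4].O=[C:9]=[O:1]`, and how high is its barrier?

The reactant is a six-membered lactone, and its ring runs through O1, C9, C4, C8, C7 and C3. C3 carries a methyl group and one hydrogen and is the one stereocentre of the ring; it is bonded to the ring oxygen O1 on one side and to the alkene carbon C7 on the other. C7 carries a furan ring, attached through a carbon of that ring. C8, the other alkene carbon, carries one hydrogen and is joined to the methylene carbon C4. C4 in turn is bonded to the carbonyl carbon C9, which bears the carbonyl oxygen and the ring oxygen O1.

The products tell what must go. Carbon dioxide is C9 with two oxygens, O1 and the carbonyl oxygen, so C9 has to leave the ring with O1 attached. That takes two cuts: C4-C9 breaks and C3-O1 breaks. What remains is the open chain C3, C7, C8, C4, a diene with the methyl group on C3, the furan ring on C7 and a terminal methylene at C4. Removing C9 and O1 leaves C3 and C4 as the ends of that chain, with the ring double bond C8-C7 in its middle. The bonding in the chain has to shift: C7-C3 rises to a double bond, C4-C8 rises to a double bond, and C8-C7 drops to a single bond. In the departing fragment, O1-C9 rises to a double bond, which completes carbon dioxide. The stereocentre at C3 is gone in the diene, where the methyl group and the furan ring stand trans across C7-C3. All six bond changes belong to this one step, and its height is the question left.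

Each number in a solvent rests on single points at the gas-phase geometries, in electronic energy at B3LYP-D3(BJ)/def2-SVP, and is set against the gas phase; the barrier is counted from the minimum at the reactant end of the path; up to 0.5 kcal/mol counts as about the same. For this loss of carbon dioxide the calculation finds a barrier of 44.9 kcal/mol in the gas phase. Acetonitrile lowers the barrier by 2.1 kcal/mol in the conductor-like model and lowers it by 1.6 kcal/mol in SMD. Toluene lowers the barrier by 1.0 kcal/mol in the conductor-like model and lowers it by 0.7 kcal/mol in SMD. Acetonitrile leaves the barrier 1.1 kcal/mol below where toluene leaves it, both in the conductor-like model. By charge is meant the IAO charge. The labelled atoms are the ring atoms of the lactone as drawn, O1, C9, C4, C8, C7 and C3: at them C4-C9 and C3-O1 break, C4-C8, C7-C3 and O1-C9 rise to double bonds, and C8-C7 drops to a single bond. At the transition state the labelled atoms bear about as much charge, signs aside, as at the reactant end of the path. Take 100 steps computed alike whose labelled atoms bear about as much charge, signs aside, at the transition state: acetonitrile in the conductor-like model lowers the barrier in 55 of them, leaves it about the same in 33 and raises it in 12; this step is among the 55 with the lower barrier; in SMD acetonitrile lowers this step's barrier.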